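What has to happen to the bonds in `C[CH:6](N)[O:2][CH:8]=O>>C[C:6](N)=[O:2].O=[CH2:8]`, and how far apart do two kinds of calculation put the barrier of this step?

C8-H6 has to be made, and C6-H6 and C8-O2 have to be broken. Sorted by what happens to the bonds, this step stands with steps that start from one molecule, from two public data sets, recomputed alike, in which likewise a carbon-hydrogen bond forms, a carbon-hydrogen bond breaks, a carbon-oxygen bond breaks and a carbon-oxygen single bond becomes a double bond. For the class it counts which bonds change and which of them share an atom, nothing else in the molecule; no member has more than 9 non-hydrogen atoms.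

Let us take it from the structures. The reactant `C[CH:6](N)[O:2][CH:8]=O` is one molecule, a formate ester. Its C6 bears four groups: a methyl group, an amino group, the hydrogen H6 and the oxygen O2. O2 is the link between C6 and C8, and C8 is the formyl carbon, with a doubly bonded oxygen and a hydrogen of its own. Nothing but O2 joins these two carbons, so breaking C8-O2 parts the molecule in two. H6 passes from C6 to C8, and C6-O2 rises to a double bond. At the saddle point C6, H6, C8 and O2 form a ring of four atoms. Two molecules come out. In acetamide, `C[C:6](N)=[O:2]`, C6 now bears O2 as a carbonyl oxygen beside its methyl and amino groups. In formaldehyde, `[CH2:8]=O`, C8 now bears the former H6 beside its other hydrogen and its doubly bonded oxygen.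

Both barriers are electronic energies in the gas phase, counted from the minimum at the reactant end of the path, on geometries from B3LYP-D3(BJ)/def2-SVP. At B3LYP-D3(BJ)/def2-SVP this step's barrier is 54.9 kcal/mol, at ωB97M-V/def2-TZVP 58.2 kcal/mol: a move by +3.3 kcal/mol. Over 64 steps of the class, computed alike, that change has a median of +2.5 kcal/mol; its middle eight tenths run from +1.3 kcal/mol to +4.9 kcal/mol: this step lies inside that span. For a next step of this class computed alike, add the class's median to its barrier at B3LYP-D3(BJ)/def2-SVP and allow 2.4 kcal/mol either way for the barrier at ωB97M-V/def2-TZVP: of the steps counted, eight of ten or more bear that out. Taken as it is, this step's barrier at B3LYP-D3(BJ)/def2-SVP misses the one at ωB97M-V/def2-TZVP by 3.3 kcal/mol; with the median added it reads 57.4 kcal/mol and misses by 0.8 kcal/mol: within the allowance. This step belongs to the 64 steps counted.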